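`c1ccc([N+:7](=[CH2:9])[O-:8])cc1.C1[CH:2]=[CH:5]1>>c1ccc([N:7]2[CH2:9][C@H:2]3C[C@H:5]3[O:8]2)cc1`

`CC[N+:7](=[CH2:9])[O-:8].C1[CH:2]=[CH:5]1>>CC[N:7]1[CH2:9][C@@H:2]2C[C@@H:5]2[O:8]1`

The two reactions shown share their class: either one, taken from left to right as drawn, is a 1,3-dipolar cycloaddition of a nitrone to an alkene.

The phenyl member and the ethyl member share one alkene, a three-membered carbon ring whose double bond joins C2 and C5. They also share the nitrone core, in which N7 carries a double bond to the methylene carbon C9 and a single bond to O8, with a formal positive charge on N7 and a formal negative charge on O8. The left-hand side of each reaction holds these two separate molecules, the nitrone and the alkene; the right-hand side holds one neutral bicyclic molecule. Two bonds form, C9-C2 and O8-C5. C9-N7 drops to a single bond, and so does C2-C5. No link between two atoms is gone, while the formal charges on N7 and O8 are. The new ring has five atoms, in the sequence N7, C9, C2, C5, O8, and shares C2-C5 with the three-membered ring. The one group changed is the substituent on N7: a phenyl ring in the phenyl member, an ethyl group in the ethyl member. On both sides this group is bonded directly to N7, an atom whose bond to C9 changes; on the right-hand side it stands outside the new ring.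

The four reaction energies are computed at B3LYP-D3(BJ)/def2-SVP for the gas phase; the same structures, optimised at B3LYP-D3(BJ)/def2-SVP, are used for both kinds of energy, and the harmonic frequencies come from that level; one definition serves both members: right-hand side less left-hand side, taken between the separate, relaxed molecules of the two sides; lower means more negative or less positive, and a lower member is named only where the two differ by more than 1.0 kcal/mol; zero-point correction means adding, for each molecule, the energy that its harmonic vibrations keep at absolute zero.

Taken in electronic energy, the reaction energy is -61.4 kcal/mol in the phenyl member's case and -56.1 kcal/mol in the ethyl member's: a difference of 5.3 kcal/mol, and the phenyl member lies lower.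

In the zero-point-corrected energy the reaction energy of the phenyl member is -56.2 kcal/mol and that of the ethyl member -51.2 kcal/mol: a difference of 5.0 kcal/mol, and the phenyl member lies lower.

The difference, the ethyl member's reaction energy less the phenyl member's, is itself a reaction energy: that of a formal exchange, the ethyl member's reaction run forwards and the phenyl member's run backwards.

As the kind of energy changes, the phenyl member's reaction energy shifts by +5.2 kcal/mol, the ethyl member's by +4.9 kcal/mol; with its sign, the difference is +5.3 kcal/mol before and +5.0 kcal/mol after the change, 0.3 kcal/mol apart.

Within the class (286 counted pairs from 353 reactions), this change of the kind of energy shifts a reaction energy by 4.3 kcal/mol and the difference within a pair by 0.2 kcal/mol, median sizes; in eight pairs out of ten the difference changes by at most 0.5 kcal/mol; a lower member is named in electronic energy in 195 pairs; in the zero-point-corrected energy that member stays lower in 190, gives way in none, and the call is too close in 5; that count includes this pair.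

On a further pair from this class, take the difference as it stands in electronic energy and use that value in the zero-point-corrected energy: eight pairs out of ten stay within 0.5 kcal/mol; the ranking is kept in 190 of 195 ranked pairs; the 0.2 kcal/mol of a difference compares with 4.3 kcal/mol for a reaction energy on its own: at least double; the accuracy of the harmonic treatment is not what these counts test.

The rule, applied to this pair, misses by 0.3 kcal/mol, within the 0.5 kcal/mol allowed; the ranking is the same both times: the phenyl member lies lower in electronic energy and in the zero-point-corrected energy.

How often such an estimate holds was counted on some computed cases of the class; for further cases it may hold less often.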